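`C[C:1]1=[C:8](Br)[C@@H:11]2[O:5][C:3](=O)[C@@:7]1(C(F)(F)F)[CH:10]=[CH:6]2>>O=[C:3]=[O:5].C[c:1]1[c:7](C(F)(F)F)[cH:10][cH:6][cH:11][c:8]1Br`

`C[C:1]1=[C:8](Br)[C@@H:11]2[O:5][C:3](=O)[C@@:7]1(Cl)[CH:10]=[CH:6]2>>O=[C:3]=[O:5].C[c:1]1[c:7](Cl)[cH:10][cH:6][cH:11][c:8]1Br`

The two reactions drawn here belong to one class: read from left to right, each is a retro-Diels-Alder loss of carbon dioxide from the bicyclic adduct of a 2-pyrone and an alkyne.

One group on C7 separates the two structures: the trifluoromethyl member carries a trifluoromethyl group there, the chloro member a chloro group. The rest of the two starting materials is the same. Each is a bicyclic cage with C7 and C11 as its bridgeheads, and three two-atom bridges run between them. One bridge is the double bond between C10 and C6, which carries hydrogens. The second is the double bond between C1 and C8, with a methyl group on C1 and a bromine on C8. The third is the ester bridge, with C3 as the carbonyl carbon attached to C7 and O5 as the ring oxygen attached to C11.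

Reading from left to right, two bonds break in both reactions, C7-C3 and C11-O5, and no new bond forms between atoms that were apart. O5-C3 rises to a double bond, and C3 departs with both its oxygens as carbon dioxide. The six carbons that stay, C1, C8, C11, C6, C10 and C7, make up a benzene ring. On that ring, the bromine on C8, the methyl group on C1 and the varied group on C7 stand on three neighbouring carbons, and C10, C6 and C11 carry hydrogens. The varied group is therefore attached directly to a reacting atom: C7 is the bridgehead that loses its bond to C3.

The geometries come from B3LYP-D3(BJ)/def2-SVP for both kinds of energy, the harmonic frequencies from the same level; either member's barrier starts from the reactant at its lowest located minimum; the barriers are given at B3LYP-D3(BJ)/def2-SVP, in the gas phase, all of them; no lower barrier is named where the two lie within 1.0 kcal/mol; 298.15 K and 1 atm, ideal gas, are the conditions of the free energies.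

The barriers in electronic energy are 15.9 kcal/mol for the trifluoromethyl member and 14.6 kcal/mol for the chloro member: the two lie 1.3 kcal/mol apart, and the chloro member has the lower barrier.

The trifluoromethyl member comes to a barrier of 13.9 kcal/mol in free energy, the chloro member to one of 12.7 kcal/mol: the two lie 1.2 kcal/mol apart, and the chloro member has the lower barrier.

Going from electronic energy to free energy, the barrier of the trifluoromethyl member moves by -2.0 kcal/mol, that of the chloro member by -1.9 kcal/mol; with its sign, as the chloro member's barrier less the trifluoromethyl member's, the gap reads -1.3 kcal/mol and then -1.2 kcal/mol: a move of 0.1 kcal/mol.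

Over 329 counted pairs, made of 247 reactions of this class, the same change of the kind of energy moves a barrier by 1.9 kcal/mol in the median and a pair's gap by 0.2 kcal/mol, sizes without sign; eight of ten gaps move by 0.4 kcal/mol or less; the order that is called in electronic energy, in 129 pairs, stands in free energy in 103, is turned round in none and is too close to call in 26; this pair is among those counted.

With a further pair of the class in view, the gap in free energy is estimated as the gap in electronic energy, plus or minus 0.4 kcal/mol in eight cases of ten; a single barrier is another matter: its median move, 1.9 kcal/mol, is at least twice the gap's, 0.2 kcal/mol; how true the harmonic treatment is lies outside these numbers.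

For this pair the gap's move is 0.1 kcal/mol: within the 0.4 kcal/mol that covers eight cases of ten; the chloro member has the lower barrier in electronic energy and in free energy alike: the order holds.

How often such an estimate holds was counted on some computed cases of the class; for further cases it may hold less often.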